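Look at the board and read this step from left to right: `[nH]1ncc(-c2cnn3ccc(N[C@@H]4C[CH2:2][C@@H](N)CC4)nc32)c1.C1([N:1](C(c2ccccc21)=O)[O:5])=O>>c1c(nc2n(c1)ncc2-c1c[nH]nc1)N[C@@H]1C[CH:2][C@@H](N)CC1.[OH:5][N:1]1C(=O)c2c(C1=O)cccc2`.

The forecaster thought that C2 was an unactivated secondary ring carbon. The forecaster had the drawings, the bonds that change, the method and what was asked, but no number. In kind, the step is a hydrogen atom transfer to the phthalimide N-oxyl radical.

Now put yourself in the forecaster's place. How much help should the new radical on C2 get? The forecaster reasoned that this radical stood beta to the amino nitrogen, so it would gain no lone-pair stabilisation. The ring radical should receive only ordinary secondary alkyl stabilisation. And what of the amino group? The forecaster judged that it would withdraw some electron density and slightly disfavour attack by an electrophilic oxygen radical.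

Next you weigh the two bonds to hydrogen, as the forecaster did. The forecaster thought that the carbon-hydrogen bond being broken was strong and the new oxygen-hydrogen bond comparatively weak. It concluded that the step would cost energy and that the barrier would exceed that cost. Charge transfer toward the electron-poor oxyl was thought to give some polar help. The forecaster reasoned that noncovalent binding of the partners would add to the climb if that binding was lost at the transition state.

And where should the hydrogen sit at the top? A step that costs energy should have a somewhat late, product-like transition state. The forecaster expected H2 to lie nearer to O5 than to C2. It expected C2-H2 to be stretched from its usual length and H2-O5 to remain longer than a finished oxygen-hydrogen bond.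

Now you can turn to the calculation. The measure is gas-phase electronic energy, from the complex of the two partners. The structures and energies come from the neural network potential OrbMol v2. The potential was fitted to ωB97M-V/def2-TZVPD. A small network taught on like steps at the potential's target DFT level adjusted the electronic energies and left the geometries unchanged.

What does the whole step cost? Here you have a 17.7 kcal/mol reaction energy, between the two end minima, with the products together as one complex. And how high is the climb? The calculation arrives at a barrier that comes to 27.5 kcal/mol. The blind forecast of 18.0 kcal/mol for the barrier lies 9.5 kcal/mol under the calculated value. The barrier counts from one conformer and arrangement of the partners, and a lower one may exist.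

What about the oxyl itself? Its nitrogen-oxygen bond appears as N1-O5 at 1.25 Å at the path's start, N1-O5 at 1.33 Å at the transition state and N1-O5 at 1.36 Å at the product end.

Then look at the carbon side of the transfer, where you find C2-H2 of length 1.10 Å at the path's start and C2-H2 at 1.33 Å in the transition state. The forecast of 1.33 Å for C2-H2 is exactly the calculated value.

And the oxygen side? The optimised structures have H2-O5 of length 0.98 Å in the path's last minimum and H2-O5 at 1.21 Å at the saddle point. The guess of 1.19 Å for H2-O5 is 0.02 Å shorter than the calculated value. Zero-point energy is not part of the electronic energies, and a hydrogen moves in this step.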